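`CC/[CH:8]=[N+:2](/C)[CH2-:9].CO[C:3]#[CH:6]>>CC[C@@H:8]1[N:2](C)[CH2:9][C:3](OC)=[CH:6]1`

`C/[N+:2]([CH2-:9])=[CH:8]/[C:5](C)=[O:10].CO[C:3]#[CH:6]>>CO[C:3]1=[CH:6][C@H:8]([C:5](C)=[O:10])[N:2](C)[CH2:9]1`

One class holds both reactions shown: taken from left to right as drawn, either one is a 1,3-dipolar cycloaddition of an azomethine ylide to an alkyne.

The ethyl member and the acetyl member have the same alkyne on the left-hand side, with a methoxy group on C3 and a hydrogen on C6. Beside it stands an azomethine ylide in which C8 is doubly bonded to N2, N2 carries a methyl group and the formal positive charge, and C9 is a methylene end with the formal negative charge. On the right-hand side of each reaction stands a single molecule without formal charges, with a ring of five atoms running C8, N2, C9, C3, C6. In both reactions two bonds form, C8-C6 and C9-C3, and no bond as drawn breaks. The triple bond C6-C3 of the left-hand side is a double bond on the right-hand side, and the double bond C8-N2 is a single bond there. The one group that is changed sits on C8, an atom whose bonds change, and it stands on C8 on both sides: an ethyl group in the ethyl member, an acetyl group in the acetyl member. In the acetyl group, C5 is the atom bonded to C8, and it carries a methyl group and the carbonyl oxygen O10.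

The same structures, those optimised in the gas phase, are used in both media; both reaction energies are defined alike: the difference between the separate, relaxed molecules of the two sides, with the left-hand side subtracted; only the medium changes; the reaction energies stay electronic and at B3LYP-D3(BJ)/def2-SVP; reaction energies are ranked with their signs, the more negative being the lower, and not ranked at 1.0 kcal/mol or less apart.

In the gas phase the reaction energy of the ethyl member is -94.4 kcal/mol and that of the acetyl member -78.8 kcal/mol: the ethyl member is lower in reaction energy by 15.6 kcal/mol.

Taken in a conductor-like polarizable continuum model of acetonitrile, the reaction energy is -90.9 kcal/mol in the ethyl member's case and -72.8 kcal/mol in the acetyl member's, so that the ethyl member lies 18.1 kcal/mol lower.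

Run the acetyl member's reaction forwards and the ethyl member's backwards, on paper: the energy of that exchange is the acetyl member's reaction energy less the ethyl member's.

The step from the gas phase to the conductor-like model of acetonitrile changes the reaction energy of the ethyl member by +3.5 kcal/mol and that of the acetyl member by +6.0 kcal/mol; with its sign, the difference is +15.6 kcal/mol before and +18.1 kcal/mol after the change, 2.5 kcal/mol apart.

Within the class (545 counted pairs from 374 reactions), this change of medium shifts a reaction energy by 4.2 kcal/mol and the difference within a pair by 0.8 kcal/mol, median sizes; in eight pairs out of ten the difference changes by at most 1.5 kcal/mol; of 468 pairs with a lower member in the gas phase, that member is still the lower in the conductor-like model of acetonitrile in 444, the other one in none, and the call is too close in 24; that count includes this pair.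

If a further pair from the class is to be judged, no correction is applied: the difference in the gas phase is taken over in the conductor-like model of acetonitrile, and eight times out of ten that misses by 1.5 kcal/mol or less; the ranking is kept in 444 of 468 ranked pairs; one reaction energy alone shifts by 4.2 kcal/mol in the median, at least double the 0.8 kcal/mol of a difference; agreement between the two settings is counted; the accuracy of the continuum model is a separate matter.

For this pair the rule is off by 2.5 kcal/mol, a miss outside the 1.5 kcal/mol that covers eight pairs in ten; the ethyl member stays the lower member, in the gas phase and in the conductor-like model of acetonitrile.

How often such an estimate holds was counted on some computed cases of the class; for further cases it may hold less often.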